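Student: What does this ylide do with its ethyl group, and in what order do its bonds change?

Tutor: Let us take it slowly and begin at the reactant end, with the molecule itself: `C[N+:2](C)([CH2:6][CH3:4])[CH-:7]c1ccc(F)cc1`. N2 carries a positive formal charge and four carbon groups: two methyl groups, the ethyl group through C6, and C7. C7 carries a negative formal charge, one hydrogen and the fluorinated benzene ring. The ethyl group ends in C4, and one of the hydrogens on C4 is named H4. Walk along the bonds from that hydrogen: H4 sits on C4, C4 on C6, C6 on N2, and N2 on C7.

Now the step as drawn: `C[N+:2](C)([CH2:6][CH3:4])[CH-:7]c1ccc(F)cc1>>[CH2:4]=[CH2:6].C[N:2](C)[CH2:7]c1ccc(F)cc1`. The step drawn here, read from left to right, is an alpha',beta elimination of a free ammonium ylide over five centres, the ylide carbon taking the beta hydrogen, giving an alkene and a tertiary amine.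

Read the two sides against each other. H4-C7 forms, H4-C4 breaks and C6-N2 breaks. C4-C6 rises to a double bond in the alkene. N2 ends up neutral, in the tertiary amine, still holding C7 and its two methyl groups. C7 now carries the former H4 beside its own hydrogen.

Two conventions for the walk along the path. What follows is electronic energy at B3LYP-D3(BJ)/def2-SVP in the gas phase wherever nothing else is named, with each barrier counted from the minimum at the reactant end of the path. By bond order is meant the Wiberg bond order in the IAO basis.

Watch H4 and N2 in the calculation: 3% into the stretch of the path in which the bonds change, the electronic energy at B3LYP-D3(BJ)/def2-SVP in the gas phase stands at 3.3 kcal/mol above the minimum at the reactant end of the path; H4-C7 is 2.21 Å long (bond order 0.05), H4-C4 is 1.11 Å long (0.90), C6-N2 is 1.65 Å long (0.80).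

Where does the transition state lie on this path? The transition state lies at 53% of the stretch of the path in which the bonds change. How high does the path stand there? The calculation gives a barrier of 7.1 kcal/mol in electronic energy above the minimum at the reactant end of the path at B3LYP-D3(BJ)/def2-SVP in the gas phase. Beside it stands a barrier of 16.6 kcal/mol in electronic energy above the minimum at the reactant end of the path at ωB97M-V/def2-TZVP//B3LYP-D3(BJ)/def2-SVP in the gas phase.

Do H4-C4 and H4-C7 change together, or one after the other? Along the path H4-C4 and H4-C7 change together. Which moves sooner, C6-N2 or H4-C7? Along the path C6-N2 changes before H4-C7. And at the transition state itself, which of C6-N2 and H4-C7 has come further? At the transition state, C6-N2 is further along than H4-C7. How far have the bond changes come at that saddle point? Judged by how far the bond changes have come at the transition state, 37% on average (under 40% early, over 60% late), the transition state is early; the per cent of the stretch says where it lies on the way, which is another measure. The path has a single stage.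

Now look again at H4, C4, C7 and N2. 74% into the stretch of the path in which the bonds change, the electronic energy at B3LYP-D3(BJ)/def2-SVP in the gas phase stands at 7.9 kcal/mol below the minimum at the reactant end of the path; H4-C7 is 1.14 Å long (bond order 0.79), H4-C4 is 1.75 Å long (0.12), C6-N2 is 2.31 Å long (0.14). At 74% of that stretch the path is not yet at its end: the energy there lies 25.7 kcal/mol above the minimum at the product end of the path. The step as drawn has a reaction energy in electronic energy between the minima at the two ends of the path at B3LYP-D3(BJ)/def2-SVP in the gas phase that comes to -33.6 kcal/mol.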